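`N#C[C:3]1=[CH:8]C[CH:2]=[CH:6]1.C[C:4](C1CC1)=[S:9]`

A cyano group sits on C3, the carbon next to the reacting diene end C8, and a methyl and a cyclopropyl group sit on the reacting carbon C4 of the thiocarbonyl group: `N#C[C:3]1=[CH:8]C[CH:2]=[CH:6]1.C[C:4](C1CC1)=[S:9]>>C[C@:4]1(C2CC2)[C@H:2]2C[C@H:8]([C:3](C#N)=[CH:6]2)[S:9]1`. As drawn, from left to right, this step is a hetero-Diels-Alder reaction of a diene with a thiocarbonyl compound. The diene `N#C[C:3]1=[CH:8]C[CH:2]=[CH:6]1` is a five-membered carbon ring with double bonds between C3 and C8 and between C2 and C6; a methylene group links its two ends, C2 and C8, and each of these ends carries one hydrogen. The partner `C[C:4](=[S:9])C1CC1` brings the double bond between C4 and S9. Two bonds form: C2-C4 forms between a diene end and the thiocarbonyl carbon, and C8-S9 forms between the other diene end and sulfur. C4-S9 drops to a single bond, C3-C8 drops to a single bond, C2-C6 drops to a single bond, and C6-C3 rises to a double bond. The product `C[C@@:4]1(C2CC2)[S:9][C@@H:8]2C[C@H:2]1[CH:6]=[C:3]2C#N` is bridged: C2 and C8 are now linked through the methylene group, through C4 and S9, and through C3 and C6. C4 now bears methyl, cyclopropyl, sulfur and C2. Geometries from B3LYP-D3(BJ)/def2-SVP; on them electronic energies in the gas phase, barriers from the separated molecules. +5.4 kcal/mol: by so much this step's barrier moves from B3LYP-D3(BJ)/def2-SVP, 6.3 kcal/mol, to ωB97M-V/def2-TZVP, 11.7 kcal/mol. In its class the 148 steps computed alike have a median move of +6.1 kcal/mol; eight of ten moves range from +3.9 kcal/mol to +7.2 kcal/mol: this step lies inside that span. The class's median added to the barrier at B3LYP-D3(BJ)/def2-SVP estimates the barrier at ωB97M-V/def2-TZVP for a next step computed alike, 2.2 kcal/mol being the allowance: it held in eight of ten or more of these steps. By themselves this step's two barriers differ by 5.4 kcal/mol; after the median is added the sum, 12.4 kcal/mol, stands 0.7 kcal/mol away, within the allowance. This step is not among the 148 steps counted.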